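B: What does this step cost, and how close are the reacting carbons at its transition state?

A: Let us read the drawing. Here is the step: `c1(c([c:7]c(N2CCN(c3ccc(N4C[C@H](CNC(=O)C)OC4=O)cc3F)CC2)nn1)N(C[CH:6]=[CH2:9])C(=O)C)Cl>>c12c(nnc([c:7]2[C@H:6](CN1C(C)=O)[CH2:9])N1CCN(CC1)c1ccc(N2C(=O)O[C@@H](CNC(=O)C)C2)cc1F)Cl`

B: Which bonds change?

A: No bond breaks in the drawing. C6-C7 forms, and C9-C6 drops to a single bond. The change drawn is a closure of a five-membered ring by an aryl radical onto an allyl group.

B: What surrounds the reacting atoms?

A: The ring that bears the radical has six members, two of them adjacent nitrogens. C7 is the radical carbon, and it has two ring neighbours. One carries the nitrogen of the allyl group, which also bears an acetyl group. The other carries a nitrogen of a piperazine ring. The allyl chain runs from that acetyl-bearing nitrogen through a methylene group to C6, and C9 is its terminal carbon. So the new ring holds C7, C6, the methylene group, the nitrogen and its ring carbon.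

B: And C9?

A: In the product C9 is a methylene radical on C6.

B: How far apart are C6 and C7 at the transition state, and what has become of the double bond there?

A: The saddle point shows a C6-C7 distance of 2.28 Å at the saddle, beside a C9-C6 separation of 1.35 Å in the transition state.

B: And in the two minima?

A: The optimised structures have C9-C6 measuring 1.32 Å at the reactant end and C9-C6 measuring 1.49 Å at the product end. The new bond shows C6-C7 at 1.53 Å at the end of the path.

B: Now the cost. How high is it?

A: As for energies, barriers count from the minimum on the reactant side, as gas-phase free energy (298 K and 1 atm, low modes treated after Grimme). The coordinates and energies stem from OrbMol v2, a neural network potential. The calculation finds a barrier that comes to 7.0 kcal/mol. The path was followed from a single initial conformer.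

B: And for the step as a whole?

A: For the whole step there is a reaction energy that comes to -26.9 kcal/mol between the minima at either end. The potential was built to copy ωB97M-V with def2-TZVPD.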